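The bonds to name in `C[N:4](C)[C@@:5]1(CC2CCCC2)[N:6]=[N:2]1>>C[N:4](C)[C:5]CC1CCCC1.[N:6]#[N:2]` are C5-N6 and C5-N2, the two that have to break; no bond forms between atoms that were apart. As drawn, from left to right, this step is a loss of dinitrogen from a diazirine to a carbene.

Start with the reactant, `C[N:4](C)[C@@:5]1(CC2CCCC2)[N:6]=[N:2]1`. Its three-membered ring is made of C5, N6 and N2, with N6 and N2 joined by a double bond and each of them tied to C5 by a single bond. The two ring nitrogens carry no substituents. C5 is the one carbon of the ring and it carries no hydrogen: its four bonds go to N6, N2, N4 and an unlabelled methylene carbon. N4 sits outside the ring as the nitrogen of a dimethylamino group, with two methyl groups and C5 as its three partners. The methylene carbon links C5 to a cyclopentane ring, a saturated five-membered carbocycle with this one substituent. The arrow shows one molecule going to two, with no partner drawn on the left, and every atom is drawn without a formal charge. No hydrogen changes its place as drawn, and the methylene keeps both of its hydrogens. The bonds of the cyclopentane ring and of the methyl groups stay as they are.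

With C5-N6 and C5-N2 gone, the three-membered ring is open, and N6-N2 leaves as the triple bond of dinitrogen, `[N:6]#[N:2]`. The other product, `C[N:4](C)[C:5]CC1CCCC1`, is drawn with C5 bearing two bonds, one to N4 and one to the methylene carbon. N4-C5 is drawn as a single line on each side of the arrow.

Counted from the reactant at its lowest located minimum: electronic energies, gas phase, geometries from B3LYP-D3(BJ)/def2-SVP throughout. At M06-2X/def2-TZVP this step's barrier is 21.6 kcal/mol, at ωB97M-V/def2-TZVP 19.8 kcal/mol: a move by -1.8 kcal/mol. Eight of ten of the 56 steps of its class computed alike show a move between -2.4 kcal/mol and -1.8 kcal/mol, with a median of -2.1 kcal/mol: this step lies at the upper edge of that span. For a next step of this class computed alike: add the class's median to the barrier at M06-2X/def2-TZVP and allow for 0.3 kcal/mol: in eight of ten or more of these steps the sum lay that near the barrier at ωB97M-V/def2-TZVP. This step's own sum, 19.5 kcal/mol, misses its barrier at ωB97M-V/def2-TZVP by 0.3 kcal/mol: within the allowance; with nothing added the two barriers lie 1.8 kcal/mol apart; this step is itself among the 56 steps counted.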